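The question is how high the barrier and the reaction energy of the step `CO[C:1]1=[CH:3]C[CH:8]=[CH:2]1.N#C[CH:4]=[CH2:7]>>CO[C:1]1=[CH:2][C@@H:8]2C[C@H:3]1[C@H:4](C#N)[CH2:7]2` come out at each level of theory applied to it.

In `CO[C:1]1=[CH:3]C[CH:8]=[CH:2]1` the methoxy group sits on C1, which is doubly bonded to C3 and singly bonded to C2, and C2 is doubly bonded to C8. A methylene group links C3 and C8, which closes a five-membered ring as drawn. The carbons C3 and C8 are the ring atoms that take up the new bonds, and the methoxy-bearing C1 stands directly beside C3. In `[CH2:7]=[CH:4]C#N` the cyano group sits directly on the reacting atom C4, and C7 is the methylene end of the double bond. Two bonds form on the way to `CO[C:1]1=[CH:2][C@H:8]2[CH2:7][C@@H:4](C#N)[C@@H:3]1C2`: C3-C4 forms and C8-C7 forms. C1-C2 rises to a double bond. C3-C1 drops to a single bond, C2-C8 drops to a single bond, and C4-C7 drops to a single bond.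

As drawn, from left to right, this step is a Diels-Alder reaction.

The saddle point, where the reacting atoms form a ring of six atoms and the shape is endo, and the minima on both sides were optimised at B3LYP-D3(BJ)/def2-SVP. Every other level is a single point on those geometries. What does each single point do to the barrier at this one saddle point, and in which direction? How high is the barrier at each level? What reaction energy belongs to each?

What follows is electronic energy at B3LYP-D3(BJ)/def2-SVP in the gas phase wherever nothing else is named, with each barrier counted from the separated molecules.

For the first single point, set against B3LYP-D3(BJ)/def2-SVP, B3LYP/6-31G(d)//B3LYP-D3(BJ)/def2-SVP raises the barrier, counted from the separated molecules, by 8.8 kcal/mol, both in electronic energy in the gas phase. With the basis set changed under that name, set against B3LYP-D3(BJ)/def2-SVP, B3LYP/def2-SVP//B3LYP-D3(BJ)/def2-SVP raises the barrier, counted from the separated molecules, by 9.5 kcal/mol, both in electronic energy in the gas phase. Turning to the third single point, set against B3LYP-D3(BJ)/def2-SVP, M06-2X/6-31G(d)//B3LYP-D3(BJ)/def2-SVP raises the barrier, counted from the separated molecules, by 1.9 kcal/mol, both in electronic energy in the gas phase. The fourth single point closes the series: set against B3LYP-D3(BJ)/def2-SVP, ωB97X-D/def2-SVP//B3LYP-D3(BJ)/def2-SVP raises the barrier, counted from the separated molecules, by 3.9 kcal/mol, both in electronic energy in the gas phase.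

Now the barriers themselves, with the geometry's own level in front and the others in the same order.
With the saddle point and the minima on both sides kept as optimised at B3LYP-D3(BJ)/def2-SVP, the barrier in electronic energy above the separated molecules in the gas phase comes to 8.4 kcal/mol at B3LYP-D3(BJ)/def2-SVP, 17.2 kcal/mol at B3LYP/6-31G(d), 18.0 kcal/mol at B3LYP/def2-SVP, 10.4 kcal/mol at M06-2X/6-31G(d) and 12.3 kcal/mol at ωB97X-D/def2-SVP.

The reaction energies come next, in that order again. The geometry's own level yields a reaction energy in electronic energy between the separate, relaxed molecules of the two sides at B3LYP-D3(BJ)/def2-SVP in the gas phase that comes to -30.3 kcal/mol. The first single point yields a reaction energy in electronic energy between the separate, relaxed molecules of the two sides at B3LYP/6-31G(d)//B3LYP-D3(BJ)/def2-SVP in the gas phase that comes to -22.8 kcal/mol. The second brings a reaction energy in electronic energy between the separate, relaxed molecules of the two sides at B3LYP/def2-SVP//B3LYP-D3(BJ)/def2-SVP in the gas phase that comes to -22.1 kcal/mol. The third brings a reaction energy in electronic energy between the separate, relaxed molecules of the two sides at M06-2X/6-31G(d)//B3LYP-D3(BJ)/def2-SVP in the gas phase that comes to -36.1 kcal/mol. The fourth ends the series with a reaction energy in electronic energy between the separate, relaxed molecules of the two sides at ωB97X-D/def2-SVP//B3LYP-D3(BJ)/def2-SVP in the gas phase that comes to -37.1 kcal/mol.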